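How does the carbon radical of this substrate bond to the methyl acrylate, and what is the barrier?

Let us begin with the groups around the reacting atoms in `O1[C@@H]([C@@H]([C@@H]2[C@H]1OC(C)(O2)C)OC)[C@@H](CC(=O)OCC)N1[CH:1]CCC1.[CH:4](=[CH2:8])C(=O)OC>>CO[C@H]1[C@H](O[C@@H]2OC(O[C@H]12)(C)C)[C@@H](CC(OCC)=O)N1[C@@H:1]([CH2:8][CH:4]C(=O)OC)CCC1`. The substrate has a five-membered ring that holds one nitrogen. That nitrogen also carries a branched side chain with an ethyl ester group. C1 is a ring carbon bonded directly to the nitrogen, and it bears one hydrogen and the unpaired electron. In the methyl acrylate, C4 bears one hydrogen and the methyl ester group, while C8 is the methylene end of the double bond. On the right of the arrow, the unpaired electron sits on C4, next to that ester group. One bond forms, C1-C8, and C8-C4 becomes a single bond.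

In kind, the step is an attack of a carbon radical on an alkene with an acceptor group.

How far apart are C1 and C8 in the transition state? How much has the double bond stretched there? The drawn double bond comes out as C8-C4 at 1.32 Å at the start of the path. The transition state has a C1-C8 distance of 2.41 Å at the saddle point and C8-C4 at 1.35 Å in the transition structure. The optimised structures then give a C1-C8 distance of 1.55 Å at the path's product end and C8-C4 at 1.48 Å at the path's product end.

Now, how high is the barrier, and where does the step end? Both geometries and energies were taken from OrbMol v2 (a neural network potential). For the energies, the scale is gas-phase free energy (low modes treated after Grimme, 1 atm and 298 K), from the complex of the two partners. The computation yields a barrier that comes to 3.3 kcal/mol. For the step as a whole, it finds a reaction energy of -14.2 kcal/mol from start to end of the path. Just one starting arrangement and conformer of the partners was followed. The potential was built to copy ωB97M-V in def2-TZVPD.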